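`CC/[C:3](=[N:1]\C1CC1)[N:4](C)[C:7](C)=O`

An ethyl group sits on C3, a cyclopropyl ring on N1, and a methyl group and an acetyl group on N4, with C7 as the carbonyl carbon of that acetyl group: `CC/[C:3](=[N:1]\C1CC1)[N:4](C)[C:7](C)=O>>CC/[C:3]([N:1](C1CC1)[C:7](C)=O)=[N:4]\C`. On the left, C3 is double-bonded to N1 and single-bonded to N4. On the right, the acetyl group stands on N1, beside the cyclopropyl ring, and the methyl group stays alone on N4.

The step drawn here, read from left to right, is a 1,3-shift of an acyl group between the two nitrogens of an amidine.

Which bonds must change? C7-N1 forms and C7-N4 breaks. N4-C3 rises to a double bond, and C3-N1 drops to a single bond. The ethyl group stays on C3.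

Where does the path come from? The saddle point and the minima on both sides were optimised at B3LYP-D3(BJ)/def2-SVP in the gas phase, and every other level here is a single point on those structures. Two questions stay open. How high is the barrier at each level, and how far does each level stand from the geometry's own?

Start with the geometry's own level. Unless something else is named, barriers are counted from the reactant at its lowest located minimum and given in electronic energy, in the gas phase, at B3LYP-D3(BJ)/def2-SVP. The step then has a barrier that comes to 31.1 kcal/mol in electronic energy above the reactant at its lowest located minimum at B3LYP-D3(BJ)/def2-SVP in the gas phase.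

What do the other levels give? Leave the dispersion term out, and the same structures carry a barrier that comes to 31.5 kcal/mol in electronic energy above the reactant at its lowest located minimum at B3LYP/def2-SVP//B3LYP-D3(BJ)/def2-SVP in the gas phase. A change to another functional, with a basis set of its own, brings a barrier that comes to 34.2 kcal/mol in electronic energy above the reactant at its lowest located minimum at M06-2X/6-31G(d)//B3LYP-D3(BJ)/def2-SVP in the gas phase. Staying with that functional, a further basis set brings a barrier that comes to 33.1 kcal/mol in electronic energy above the reactant at its lowest located minimum at M06-2X/6-311+G(d,p)//B3LYP-D3(BJ)/def2-SVP in the gas phase.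

What lies between the two ends of the step? In the same order of levels, the step carries a 3.0 kcal/mol reaction energy in electronic energy between the reactant and the product, each at its lowest located minimum at B3LYP-D3(BJ)/def2-SVP in the gas phase. Next comes a 4.8 kcal/mol reaction energy in electronic energy between the reactant and the product, each at its lowest located minimum at B3LYP/def2-SVP//B3LYP-D3(BJ)/def2-SVP in the gas phase. The two remaining levels give a 2.3 kcal/mol reaction energy in electronic energy between the reactant and the product, each at its lowest located minimum at M06-2X/6-31G(d)//B3LYP-D3(BJ)/def2-SVP in the gas phase and a 2.2 kcal/mol reaction energy in electronic energy between the reactant and the product, each at its lowest located minimum at M06-2X/6-311+G(d,p)//B3LYP-D3(BJ)/def2-SVP in the gas phase.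

Now the distance of each barrier from the geometry's own level, in the same order. The dispersion term comes first: at B3LYP-D3(BJ)/def2-SVP, in electronic energy, the D3(BJ) dispersion term moves the barrier, counted from the reactant at its lowest located minimum, by 0.4 kcal/mol: the two values count as about the same. For the first of the two remaining levels, in electronic energy in the gas phase, the change from B3LYP-D3(BJ)/def2-SVP to M06-2X/6-31G(d)//B3LYP-D3(BJ)/def2-SVP raises the barrier, counted from the reactant at its lowest located minimum, by 3.1 kcal/mol. For the second, in electronic energy in the gas phase, the change from B3LYP-D3(BJ)/def2-SVP to M06-2X/6-311+G(d,p)//B3LYP-D3(BJ)/def2-SVP raises the barrier, counted from the reactant at its lowest located minimum, by 2.0 kcal/mol.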